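Start with what sits on the reacting atoms in `Fc1ccc([C:3]#[N+:7][O-:1])cc1.FC(F)(F)[C:4]#[CH:9]>>Fc1ccc(-[c:3]2[n:7][o:1][c:4](C(F)(F)F)[cH:9]2)cc1`. What do you see? C3 carries the fluorophenyl ring and is bound to N7, which is bound to O1. On the alkyne, C4 carries the trifluoromethyl group and C9 carries a single hydrogen. Two bonds form, C3-C9 and O1-C4, and the new ring has five atoms: C3, N7, O1, C4 and C9.

As drawn, from left to right, this step is a 1,3-dipolar cycloaddition of a nitrile oxide to an alkyne.

What would you expect for the barrier? The forecaster reasoned that the fluorophenyl group would twist and lose some delocalization, which would raise the barrier a little. The trifluoromethyl group should pull density out of the alkyne and improve its interaction with the dipole. The forecaster judged that the barrier would come from bending the linear dipole and the alkyne. And the reaction energy? The forecaster reasoned that trading two pi bonds for two sigma bonds and gaining an aromatic ring should be strongly downhill. It expected some cost from the lost conjugation of the aryl group, a mistaken premise, since that group stays conjugated with the new ring.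

Now to the calculation. Unless something else is named, barriers are counted from the separated molecules and given in electronic energy, in the gas phase, at ωB97M-V/def2-TZVP//B3LYP-D3(BJ)/def2-SVP.

How high is the barrier, then? The calculation gives a barrier of 12.6 kcal/mol in electronic energy above the separated molecules at ωB97M-V/def2-TZVP//B3LYP-D3(BJ)/def2-SVP in the gas phase. The blind forecast of 12.0 kcal/mol for the barrier in electronic energy above the separated molecules at ωB97M-V/def2-TZVP//B3LYP-D3(BJ)/def2-SVP in the gas phase turned out 0.6 kcal/mol too low, which counts as a hit.

Now walk through the kinds of energy. With zero-point energy you have a barrier of 13.0 kcal/mol in electronic energy with zero-point energy above the separated molecules at ωB97M-V/def2-TZVP//B3LYP-D3(BJ)/def2-SVP in the gas phase. Enthalpy is the next stop, with a barrier of 12.8 kcal/mol in enthalpy above the separated molecules at ωB97M-V/def2-TZVP//B3LYP-D3(BJ)/def2-SVP in the gas phase.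

The free energy of activation is the gap in free energy between the transition state and the starting point, the quantity on which a rate depends.

Here you meet a barrier of 24.1 kcal/mol in free energy (harmonic, 1 atm) above the separated molecules at ωB97M-V/def2-TZVP//B3LYP-D3(BJ)/def2-SVP in the gas phase. Handle the low modes differently and you reach a barrier of 25.4 kcal/mol in free energy (low modes after Grimme, 1 atm) above the separated molecules at ωB97M-V/def2-TZVP//B3LYP-D3(BJ)/def2-SVP in the gas phase. Change the standard state as well and you arrive at a barrier of 23.5 kcal/mol in free energy (low modes after Grimme, 1 M) above the separated molecules at ωB97M-V/def2-TZVP//B3LYP-D3(BJ)/def2-SVP in the gas phase.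

From where do we count? So far the zero has been the pair of separated molecules. The two partners also form a complex, and that minimum is a starting point of its own. From there you read a barrier of 14.9 kcal/mol in electronic energy above the complex of the two partners at ωB97M-V/def2-TZVP//B3LYP-D3(BJ)/def2-SVP in the gas phase. The same zero brings a barrier of 16.9 kcal/mol in free energy (low modes after Grimme, 1 M) above the complex of the two partners at ωB97M-V/def2-TZVP//B3LYP-D3(BJ)/def2-SVP in the gas phase.

Where does the step lead?

The path closes with a -84.5 kcal/mol reaction energy in electronic energy between the minima at the two ends of the path at ωB97M-V/def2-TZVP//B3LYP-D3(BJ)/def2-SVP in the gas phase.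

Its companion figure is a -79.7 kcal/mol reaction energy in electronic energy between the minima at the two ends of the path at B3LYP-D3(BJ)/def2-SVP in the gas phase.

The two sides show a -86.7 kcal/mol reaction energy in electronic energy between the separate, relaxed molecules of the two sides at ωB97M-V/def2-TZVP//B3LYP-D3(BJ)/def2-SVP in the gas phase.

The blind forecast of -62.0 kcal/mol for the reaction energy in electronic energy between the separate, relaxed molecules of the two sides at ωB97M-V/def2-TZVP//B3LYP-D3(BJ)/def2-SVP in the gas phase turned out 24.7 kcal/mol too high.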